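Which bonds change, between which labelled atoms, in `N#CC[N:3]=[N+:4]=[N-:1].C[C:2](C)=[CH2:9]>>C[C:2]1(C)[N:1]=[N:4][N:3](CC#N)[CH2:9]1`, and what is the barrier of this step? As drawn, from left to right, this step is a 1,3-dipolar cycloaddition of an azide to an alkene.

Two new bonds have to form, N3-C9 and N1-C2. No bond has to break outright: N3-N4 drops to a single bond, and C9-C2 drops to a single bond.

The azide, `N#CC[N:3]=[N+:4]=[N-:1]`, is a chain of three nitrogens, N3, N4 and N1. N3 carries a cyanomethyl group, a methylene joined to a cyano group, and is drawn with a double bond to N4. N4, the middle nitrogen, has double bonds to both of its neighbours and bears the formal positive charge. N1, the end nitrogen, bears the formal negative charge and carries no substituent.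

The alkene, `[CH2:9]=[C:2](C)C`, has C2 and C9 joined by its double bond. C2 carries two methyl groups and no hydrogen. C9 is a methylene end with two hydrogens.

The partners join end to end: N3, the azide nitrogen with the substituent, bonds to C9, the alkene carbon with the hydrogens, and N1, the bare end of the azide, bonds to C2, the alkene carbon with the methyl groups. The cyanomethyl group and both methyl groups are unchanged in the drawing.

Every atom of the two reactants stands in the product, `C[C:2]1(C)[CH2:9][N:3](CC#N)[N:4]=[N:1]1`, where a ring closes through C2, N1, N4, N3 and C9. C2 now bears N1, N3 now bears C9, N1 and N4 are joined by a double bond, and no formal charge remains.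

Both barriers count from the separated molecules, at B3LYP-D3(BJ)/def2-SVP in the gas phase, with geometries and harmonic frequencies of that level; in this class two molecules meet at the saddle point. Zero-point energy is what a molecule's vibrations keep at absolute zero; a barrier takes in its change from starting point to saddle point. A correction of +1.1 kcal/mol leads from 13.2 kcal/mol in electronic energy to 14.3 kcal/mol with zero-point energy. Over 470 counted reactions of the class: a median of +1.1 kcal/mol, +0.9 kcal/mol to +1.4 kcal/mol for four in five. What to try on a further reaction of the class: add 1.1 kcal/mol, allow a margin of 0.3 kcal/mol; at least four cases in five stayed inside that. Here: 14.3 kcal/mol by the sum, 14.3 kcal/mol by the calculation: 0.0 kcal/mol apart, inside the margin.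

How often such an estimate holds was counted on some computed cases of the class; for further cases it may hold less often.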